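Which bonds change in the step `CCC/[N:6]=[CH:3]/[CH:1]=[CH:2]\[O:9][C:7](C)=O>>CCC[N:6](/[CH:3]=[CH:1]\[CH:2]=[O:9])[C:7](C)=O`, and how high is its barrier?

N6-C7 has to form and O9-C7 has to break. As drawn, from left to right, this step is a 1,5-shift of an acyl group from oxygen to nitrogen. The reactant `CCC/[N:6]=[CH:3]/[CH:1]=[CH:2]\[O:9][C:7](C)=O` is an open chain that runs through N6, C3, C1, C2 and O9. N6 carries a propyl group and is joined by a double bond to C3, an imine carbon bearing one hydrogen. C3 is singly bonded to C1, and C1 is joined by a double bond to C2, with C3 and O9 cis across that double bond. C2 bears one hydrogen and O9, and O9 is the ester oxygen of an acetate: it links C2 to C7, the carbonyl carbon, which also bears a methyl group. Along the chain, N6-C3 drops to a single bond, C3-C1 rises to a double bond, C1-C2 drops to a single bond and C2-O9 rises to a double bond. The product `CCC[N:6](/[CH:3]=[CH:1]\[CH:2]=[O:9])[C:7](C)=O` is an amide at N6, which now bears the propyl group, C3 and the acetyl carbon C7, and an aldehyde at C2.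

Barriers from the reactant at its lowest located minimum, in electronic energy, in the gas phase, on geometries optimised at B3LYP-D3(BJ)/def2-SVP. The barrier of this step: 10.9 kcal/mol at B3LYP-D3(BJ)/def2-SVP; 13.6 kcal/mol at B3LYP-D3(BJ)/def2-TZVP; the move, +2.7 kcal/mol. For that change the class's median is +2.0 kcal/mol over 146 steps computed alike; eight of ten lie between +0.8 kcal/mol and +2.7 kcal/mol; this step lies at the upper edge of that span. The barrier at B3LYP-D3(BJ)/def2-SVP with the class's median added came within 1.2 kcal/mol of the barrier at B3LYP-D3(BJ)/def2-TZVP in eight of ten or more of these steps: allow for as much on a next step of the class. This step's own barriers, 10.9 kcal/mol at B3LYP-D3(BJ)/def2-SVP and 13.6 kcal/mol at B3LYP-D3(BJ)/def2-TZVP, differ by 2.7 kcal/mol; adding the median gives 12.9 kcal/mol and leaves 0.7 kcal/mol: within the allowance. The 146 steps counted include this step.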